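The step `C/[N:6]=[N+:5](\C)[N-:3]C(=O)C(F)(F)F.N#CC[C:1]#[CH:2]>>C[N:6]1[N:5](C)[N:3](C(=O)C(F)(F)F)[CH:2]=[C:1]1CC#N` has to make two bonds, N6-C1 and N3-C2, and no bond is drawn as broken. The nitrogen chain of `C/[N:6]=[N+:5](\C)[N-:3]C(=O)C(F)(F)F` runs N6, N5, N3: N6 carries a methyl group and is drawn double-bonded to N5, N5 carries a second methyl group and a positive formal charge, and N3 carries a negative formal charge and the trifluoroacetyl group. The partner `[CH:2]#[C:1]CC#N` is a terminal alkyne: C2 bears the hydrogen, and C1 bears the cyanomethyl group. N6 joins C1 and N3 joins C2, so a five-membered ring closes from N6, N5, N3, C2 and C1. N6-N5 drops to a single bond in that ring, and C1-C2, drawn triple in the alkyne, is drawn double there. The formal charges on N5 and N3 are gone in `C[N:6]1[C:1](CC#N)=[CH:2][N:3](C(=O)C(F)(F)F)[N:5]1C`. In this ring C2 keeps its hydrogen, C1 keeps the cyanomethyl group, N3 keeps the trifluoroacetyl group, and N5 and N6 each keep a methyl group. The step drawn here, read from left to right, is a 1,3-dipolar cycloaddition of an azimine to an alkyne.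

To follow the changing bonds, by bond order is meant the Wiberg bond order in the IAO basis. For the energies, energies are given in electronic energy at B3LYP-D3(BJ)/def2-SVP in the gas phase, unless something else is named, and a barrier is counted from the complex of the two partners. The atoms to look at are N6 and C1 on one side and N3 and C2 on the other. 4% into the stretch of the path in which the bonds change, the electronic energy at B3LYP-D3(BJ)/def2-SVP in the gas phase stands at 9.0 kcal/mol above the complex of the two partners; N6-C1 is 2.61 Å long (bond order 0.07), N3-C2 is 2.51 Å long (0.07). Where does the transition state lie? The transition state lies at 41% of the stretch of the path in which the bonds change. How high does the transition state stand? The calculation gives a 17.2 kcal/mol barrier in electronic energy above the complex of the two partners at B3LYP-D3(BJ)/def2-SVP in the gas phase. Beside it stands a 20.0 kcal/mol barrier in electronic energy above the complex of the two partners at ωB97M-V/def2-TZVP//B3LYP-D3(BJ)/def2-SVP in the gas phase. How far have the forming bonds N6-C1 and N3-C2 come at the transition state? The two forming bonds have made 31% of their change in bond order at the transition state, on average: by that measure (under 40% early, over 60% late) it is early; where it lies on the way, in per cent of the stretch, is another measure.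

The next point to read again concerns N6-C1 and N3-C2. 97% into the stretch of the path in which the bonds change, the electronic energy at B3LYP-D3(BJ)/def2-SVP in the gas phase stands at 30.8 kcal/mol below the complex of the two partners; N6-C1 is 1.50 Å long (bond order 1.04), N3-C2 is 1.51 Å long (0.94). At 97% of that stretch the path is not yet at its end: the energy there lies 18.5 kcal/mol above the minimum at the product end of the path. The step has a reaction energy of -49.3 kcal/mol in electronic energy between the minima at the two ends of the path at B3LYP-D3(BJ)/def2-SVP in the gas phase.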